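`C=[C:6]1C[N:1](C)[CH2:9][O:5]1`

N1 carries a methyl group and C6 an exocyclic methylene in this step: `C=[C:6]1C[N:1](C)[CH2:9][O:5]1>>[O:5]=[CH2:9].C=[C:6]1C[N:1]1C`. A class here gathers steps in which the same bonds change; in this step a carbon-nitrogen bond forms, a carbon-nitrogen bond breaks, a carbon-oxygen bond breaks and a carbon-oxygen single bond becomes a double bond; its fellow members are steps that start from one molecule, from two public data sets, recomputed here. The class takes in which changing bonds share an atom and leaves out all else in a structure; in size the members go up to 10 non-hydrogen atoms.

The reactant is one five-membered ring, and going round it gives O5, C6, an unlabelled methylene, N1 and C9. C9 is itself a methylene, bonded to both heteroatoms, N1 and O5. O5 is an ether-type oxygen with C9 on one side and C6 on the other, and C6 is the ring carbon of the carbon-carbon double bond. N1 is a tertiary amine nitrogen with three carbon neighbours: the methyl group, C9 and the unlabelled methylene. That methylene is the one atom separating N1 from C6 in the ring. No atom in any of the three structures carries a formal charge.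

N1-C6 forms. C6-O5 breaks, and C9-N1 breaks in the same step. C9-O5 rises to a double bond. At the saddle point the reacting atoms N1, C6, O5 and C9 form a ring of four atoms. New in the products are formaldehyde, made of C9 and O5, and a three-membered ring of N1, C6 and the unlabelled methylene, where N1 bears the methyl group and C6 the exocyclic methylene.

On geometries from B3LYP-D3(BJ)/def2-SVP throughout: electronic energies in the gas phase, with barriers from the minimum at the reactant end of the path. 80.6 kcal/mol at B3LYP-D3(BJ)/def2-SVP, 81.4 kcal/mol at ωB97M-V/def2-TZVP: this step's barrier moves by +0.8 kcal/mol between the two. The 128 steps of its class computed alike show +1.0 kcal/mol in the median for that change, eight of ten between -1.4 kcal/mol and +4.9 kcal/mol: this step lies inside that span. A median move of +1.0 kcal/mol is less than the scatter around it: the allowance counts for more than the median; the barrier at ωB97M-V/def2-TZVP of a next step computed alike is estimated by its barrier at B3LYP-D3(BJ)/def2-SVP with the class's median added, give or take 3.9 kcal/mol: eight of ten or more of the counted steps lay inside. With nothing added this step's barriers at B3LYP-D3(BJ)/def2-SVP and at ωB97M-V/def2-TZVP lie 0.8 kcal/mol apart; the sum with the median, 81.6 kcal/mol, is 0.2 kcal/mol off, within the allowance. The 128 steps counted include this step.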